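In the starting material `CCO[C:7](=[CH2:4])[CH2:9][O:8][C:1](C)=[S:6]`, an ethoxy group sits on C7, the middle carbon of the three-carbon chain C4, C7, C9. C7 is joined to C4 by a double bond and to C9 by a single bond. C4 and C9 are both methylene carbons, each with two hydrogens and no other group. C9 carries the oxygen atom O8, and O8 links the chain to C1. C1 carries a methyl group and is doubly bonded to the sulfur atom S6. In the reaction, the sulfur atom attaches to the far end of the chain: S6-C4 forms and O8-C9 breaks. In the same step, C1-O8 rises to a double bond, S6-C1 drops to a single bond, C7-C4 drops to a single bond and C9-C7 rises to a double bond. These changes run round a ring of six atoms, S6, C1, O8, C9, C7 and C4, and at the saddle point that ring is a chair. The product `CCO[C:7]([CH2:4][S:6][C:1](C)=[O:8])=[CH2:9]` has sulfur on C4, a carbonyl group at C1, and C9 as the new methylene end of the double bond. For this reaction's class there is a card (the numbers of one class's reactions, counted together), made from 34 reactions that we computed ourselves; as drawn, each is a [3,3] rearrangement of an O-allylic thiono compound to the S-allylic thiolo compound, drawn as one step; without exception they start from an O-allyl thionoacetate with a group on the middle carbon of the allyl part; of each the card counts the path that passes through a chair-shaped saddle point. All energies here are electronic, at ωB97M-V/def2-TZVP//B3LYP-D3(BJ)/def2-SVP in the gas phase, and a barrier is measured from the minimum at the reactant end of the path. The card's median barrier is 33.3 kcal/mol, and eight of ten of its barriers lie between 32.5 kcal/mol and 35.9 kcal/mol. The card's test on itself: each member is left out in turn and given the median of the others; the mean absolute error is 1.5 kcal/mol, and 76% of the estimates lie within two kcal/mol. For this reaction the estimate, the median of the other members, is 33.2 kcal/mol. Computed, this reaction's barrier comes to 38.0 kcal/mol. Of the card's barriers eight in ten fill a range, and this one lies over its upper end. The estimate is 4.8 kcal/mol too low; this miss is larger than the card's mean error, 1.5 kcal/mol. At the saddle point, for S6-C4 the card's middle eight tenths run from 2.55 Å to 2.63 Å, the card's estimate is 2.59 Å, the calculated length 2.59 Å; for O8-C9 the card's middle eight tenths run from 1.88 Å to 1.91 Å, the card's estimate is 1.89 Å, the calculated length 1.94 Å.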